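Which path, endo or exo, has the lower barrier in `C[C:9]1=[C:5](OC(F)(F)F)[CH2:8][O:7][S@:2](=O)[CH2:1]1>>C[C:9]([C:5](OC(F)(F)F)=[CH2:8])=[CH2:1].O=[S:2]=[O:7]`, and by how much?

Start with the drawn ring, `C[C:9]1=[C:5](OC(F)(F)F)[CH2:8][O:7][S@:2](=O)[CH2:1]1`. It holds six atoms: C1, S2, O7, C8, C5 and C9. C1 is a methylene carbon bound to S2 and to C9. C9 carries the methyl group and is joined by the ring double bond to C5. C5 carries the trifluoromethoxy group, and its other ring neighbour is C8, another methylene carbon. C8 is bound to O7, O7 is bound to S2, and S2 carries one other oxygen outside the ring, drawn with a double bond.

The two sides of the arrow tell what must change. Two bonds break, C1-S2 and C8-O7. C9-C5 drops to a single bond, while C1-C9 and C5-C8 rise to double bonds, and O7-S2 rises to a double bond. The products are the diene `C=C(C)C(=C)OC(F)(F)F` and sulfur dioxide, `O=S=O`. The two paths break the same bonds and end in the same products. They differ by name, endo and exo, and on each of them the reacting atoms form a ring of six atoms at the transition state.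

The forecaster pictured the exocyclic oxygen on S2 over the forming diene in the endo arrangement and turned away from it in the exo arrangement. The forecaster reasoned that the lone pairs of this oxygen would overlap with the ends of the emerging diene, but it mistook the site, as any such secondary overlap would be with the inner carbons. It reasoned that the exo arrangement would lose this attraction. It thought that the sulfur lone pair would face the diene there, and it judged that contact a weaker one. The forecaster expected that the endo path would have the lower barrier, and it guessed a figure for the gap.

Here the level is ωB97M-V/def2-TZVP//B3LYP-D3(BJ)/def2-SVP in the gas phase, energies are told in electronic energy and a barrier is measured from the reactant at its lowest located minimum, save where something else is named. The blind forecast that the endo path would have the lower barrier holds: the barrier in electronic energy above the reactant at its lowest located minimum at ωB97M-V/def2-TZVP//B3LYP-D3(BJ)/def2-SVP in the gas phase on the exo path, 26.5 kcal/mol, is higher than that on the endo path, 24.3 kcal/mol. As for the size of the separation, the blind forecast of 2.0 kcal/mol for the gap by which the endo path would lie below the other, both barriers taken in electronic energy above the reactant at its lowest located minimum at ωB97M-V/def2-TZVP//B3LYP-D3(BJ)/def2-SVP in the gas phase, came out 0.2 kcal/mol too small, which counts as a hit.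

In the calculation, the endo path is favoured over the exo path, of the paths computed, and the barrier in electronic energy above the reactant at its lowest located minimum at ωB97M-V/def2-TZVP//B3LYP-D3(BJ)/def2-SVP in the gas phase of the exo path lies 2.2 kcal/mol above that of the endo path. At the product side, the reaction energy in electronic energy between the separate, relaxed molecules of the two sides at ωB97M-V/def2-TZVP//B3LYP-D3(BJ)/def2-SVP in the gas phase on the endo path, 8.7 kcal/mol, and that on the exo path, 8.7 kcal/mol, are about the same.

What sets the two transition states apart? Charges are IAO charges and bond orders are Wiberg bond orders in the IAO basis, at B3LYP-D3(BJ)/def2-SVP. For their place along the path, the transition state is central in both paths. For the bonds that break at C1 and C8, the two paths are about the same in the mean share of their change in bond order that the two breaking bonds have made, the charge on C1 and the charge on C8, all at the transition state.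

The atoms S2 and O7 leave the ring as sulfur dioxide, and they are the next place to look. For the ring oxygen, the charge on O7 at the endo transition state, -0.69 e, is more negative than that at the exo transition state, -0.66 e. On the sulfur side, the charge on S2 at the endo transition state, 1.28 e, is more positive than that at the exo transition state, 1.25 e. The two saddle points also each carry a synchronicity, and the synchronicity at the endo transition state, 0.92, is smaller than that at the exo transition state, 0.98. Finally, the barrier in electronic energy above the reactant at its lowest located minimum at B3LYP-D3(BJ)/def2-SVP in the gas phase on the endo path, 20.4 kcal/mol, is lower than that on the exo path, 21.6 kcal/mol.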